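The trifluoromethyl member: `FC(F)(F)[C:3]1=[C:1](c2ccccc2)[CH2:4][C:5](=[O:8])[CH2:6]1>>[O+:8]#[C-:5].FC(F)(F)[C:3]([C:1](c1ccccc1)=[CH2:4])=[CH2:6]`

The oxazol-2-yl member: `c1ccc([C:1]2=[C:3](c3ncco3)[CH2:6][C:5](=[O:8])[CH2:4]2)cc1>>[O+:8]#[C-:5].c1ccc([C:1](=[CH2:4])[C:3](c2ncco2)=[CH2:6])cc1`

The two reactions shown share their class: either one, taken from left to right as drawn, is a cheletropic loss of carbon monoxide from a cyclic ketone to a diene.

The single change between the two structures is the group on C3: a trifluoromethyl group in the trifluoromethyl member, and in the oxazol-2-yl member an oxazole ring, bonded through the ring carbon that stands between its nitrogen and its oxygen. On the left-hand side of each reaction stands one molecule, a ketone in a five-membered ring that also carries a phenyl group. On the right-hand side stand two molecules, carbon monoxide and an open-chain diene. In the ring, C5 is the carbonyl carbon, bonded to O8 and flanked by the methylene carbons C4 and C6; C1 bears the phenyl group, and C3 is its doubly bonded neighbour. Two bonds break, C4-C5 and C6-C5, and C5 then has O8 as its sole partner. C5-O8 is drawn as a triple bond on the right-hand side, with a positive formal charge on O8 and a negative one on C5. C4-C1 rises to a double bond, C3-C6 rises to a double bond, and C1-C3 drops to a single bond. On both sides the changed group sits directly on C3, an atom whose bonds change, and C3 is next to C6, one end of a bond that breaks.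

In the solvent model no structure is relaxed again: reactants and products stand as optimised in the gas phase; lower means further towards the negative; at 1.0 kcal/mol or less apart, two reaction energies are too close to call; both reaction energies are defined alike: the difference between the separate, relaxed molecules of the two sides, with the left-hand side subtracted; the reaction energies compared are electronic ones, from the single level B3LYP-D3(BJ)/def2-SVP.

The reaction energies in the gas phase are 32.4 kcal/mol (the trifluoromethyl member) and 33.6 kcal/mol (the oxazol-2-yl member), so that the trifluoromethyl member lies 1.2 kcal/mol lower.

In a conductor-like polarizable continuum model of toluene, 34.0 kcal/mol is computed as the reaction energy of the trifluoromethyl member, 35.0 kcal/mol as that of the oxazol-2-yl member; neither is named as the lower, since 1.0 kcal/mol is too close to call.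

The difference, the oxazol-2-yl member's reaction energy less the trifluoromethyl member's, is what a formal exchange would cost or give: the oxazol-2-yl member's reaction forwards together with the trifluoromethyl member's backwards.

The shifts from the gas phase to the conductor-like model of toluene are +1.6 kcal/mol (the trifluoromethyl member) and +1.4 kcal/mol (the oxazol-2-yl member); the difference was +1.2 kcal/mol and becomes +1.0 kcal/mol: a change of 0.2 kcal/mol.

The count for this class covers 320 pairs built from 264 reactions: the median shift of a reaction energy is 1.3 kcal/mol in size, the median change of a difference 0.2 kcal/mol; eight in ten differences change by 0.4 kcal/mol or less; of 192 pairs with a lower member in the gas phase, that member is still the lower in the conductor-like model of toluene in 178, the other one in none, and the call is too close in 14; this pair was itself counted.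

If the pair is a new one of this class, no correction is applied: the difference in the gas phase is taken over in the conductor-like model of toluene, and eight times out of ten that misses by 0.4 kcal/mol or less; in 178 of the 192 ranked pairs the lower member stays the same; for a single reaction energy the median shift is 1.3 kcal/mol, two times the difference's 0.2 kcal/mol or more; the accuracy of the continuum model is not what these counts test.

In this pair the difference changes by 0.2 kcal/mol, within the rule's 0.4 kcal/mol; the trifluoromethyl member lies lower in the gas phase, while in the conductor-like model of toluene no lower member can be named.

How often such an estimate holds was counted on some computed cases of the class; for further cases it may hold less often.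

With the geometries unchanged, a better level, ωB97M-V/def2-TZVP, gives gas-phase reaction energies of +25.9 kcal/mol for the trifluoromethyl member and +26.7 kcal/mol for the oxazol-2-yl member.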